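Look first at the drawn molecule `C/[N+:5]([CH2-:6])=[CH:2]\C`. C2 carries a methyl group, N5 carries a methyl group as well, and C6 is a bare methylene end with a formal negative charge. Its partner is an alkyne, here `CC(C)[C:3]#[C:9]C`. What sits on the triple bond? C9 carries a methyl group, and C3 carries the group that varies. You can see at once that the variation stands directly on a reacting carbon, and that everything else stays the same in all four members.

Now draw the whole reaction: `C/[N+:5]([CH2-:6])=[CH:2]\C.CC(C)[C:3]#[C:9]C>>CC(C)[C:3]1=[C:9](C)[C@@H:2](C)[N:5](C)[CH2:6]1`. Two bonds form, C2-C9 and C6-C3, and at the transition state C2, N5, C6, C3 and C9 make up a ring of five atoms. The product `C[C:9]1=[C:3](C(C)C)[CH2:6][N:5](C)[C@@H:2]1C` has a double bond between C3 and C9, and the double bond between C2 and N5 has become a single bond.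

What differs, then? In the isopropyl member, C3 is bonded to a branched carbon. The 3-furyl member `C[C:9]#[C:3]c1ccoc1` has a ring on C3, joined through a ring carbon that is separated from the ring oxygen by one other carbon. In the 2-furyl member `C[C:9]#[C:3]c1ccco1`, the ring carbon bonded to C3 stands directly next to the oxygen. The propyl member `C[C:9]#[C:3]CCC` has a straight chain on C3. You therefore have two alkyl members and two furyl members.

What would you guess from these structures alone? A forecaster who saw no numbers started from the nitrogen. The forecaster reasoned that the nitrogen lone pair would push electron density onto the two ylide ends, although N5 as drawn in the ylide has no lone pair: that pair is already shared in its double bond to C2. It reasoned that the barrier would depend mainly on how low the empty orbital of the alkyne would lie. An aryl ring on the triple bond should lower that orbital and should spread the negative charge arriving at C3, so both furyl members were expected to be faster than the alkyl ones. The forecaster judged that the 2-furyl group would conjugate directly with the triple bond. It judged that the 3-furyl group would be cross-conjugated and would act more like a plain vinyl group. The 2-furyl member should therefore come lowest and the 3-furyl member next. The alkyl groups should give no conjugation and should raise the empty orbital. The forecaster argued that propyl could turn its flexible chain away from the ylide. It argued that isopropyl would put a branched carbon directly on C3 and would release more electron density into the alkyne. Isopropyl should then have the highest barrier of the four.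

One convention comes in here: unless something else is named, barriers are counted from the separated molecules and given in electronic energy, in the gas phase, at ωB97M-V/def2-TZVP//B3LYP-D3(BJ)/def2-SVP. How high are the barriers?

The blind forecast that the barriers would rise in the order the 2-furyl member, the 3-furyl member, the propyl member and the isopropyl member holds as far as the calculation tells them apart: in rising order of the barrier in electronic energy above the separated molecules at ωB97M-V/def2-TZVP//B3LYP-D3(BJ)/def2-SVP in the gas phase: the 2-furyl member, -1.2 kcal/mol; the 3-furyl member, 0.6 kcal/mol, and the isopropyl member, 0.8 kcal/mol, and the propyl member, 1.4 kcal/mol, about the same.

Across the four members you have a range of 2.6 kcal/mol between the lowest and the highest value of the barrier in electronic energy above the separated molecules at ωB97M-V/def2-TZVP//B3LYP-D3(BJ)/def2-SVP in the gas phase in the series. Beside it stands a range of 2.8 kcal/mol between the lowest and the highest value of the barrier in electronic energy above the separated molecules at B3LYP-D3(BJ)/def2-SVP in the gas phase in the series.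

What else changes from member to member? Take the reaction energy next. In rising order of the reaction energy in electronic energy between the separate, relaxed molecules of the two sides at ωB97M-V/def2-TZVP//B3LYP-D3(BJ)/def2-SVP in the gas phase: the 2-furyl member, -92.8 kcal/mol; the 3-furyl member, -90.3 kcal/mol, and the propyl member, -90.0 kcal/mol, and the isopropyl member, -89.6 kcal/mol, about the same.

How far have the new bonds come at the transition state? For that question you need a second convention: charges are IAO charges and bond orders are Wiberg bond orders in the IAO basis, at B3LYP-D3(BJ)/def2-SVP. The transition state is early in all four members. Take the isopropyl member: C2-C9 has made 17% of its change in bond order at the transition state of the isopropyl member, and C6-C3 has made 19% of its change in bond order. Turn to the 3-furyl member, where C2-C9 has made 19% of its change in bond order at the transition state of the 3-furyl member, and C6-C3 has made 17% of its change in bond order. In the 2-furyl member, C2-C9 has made 17% of its change in bond order at the transition state of the 2-furyl member, and C6-C3 has made 14% of its change in bond order. For the propyl member, C2-C9 has made 18% of its change in bond order at the transition state of the propyl member, and C6-C3 has made 19% of its change in bond order. At the transition state of the isopropyl member, C6-C3 and C2-C9 are about equally far along, and C2-C9 and C6-C3 are about equally far along at the transition state of the 3-furyl member. In the same way, at the transition state of the 2-furyl member, C2-C9 and C6-C3 are about equally far along, and C6-C3 and C2-C9 are about equally far along at the transition state of the propyl member.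

Which charges can you compare? Read two carbons, C9 and then C6, with the members in their two groups. The furyl members carry -0.05 e on C9 at the transition state of the 2-furyl member and -0.07 e on C9 at the transition state of the 3-furyl member. The alkyl members carry -0.10 e on C9 at the transition state of the isopropyl member and -0.10 e on C9 at the transition state of the propyl member. At the methylene end, the furyl members carry -0.31 e on C6 at the transition state of the 2-furyl member and -0.31 e on C6 at the transition state of the 3-furyl member. The alkyl members carry -0.33 e on C6 at the transition state of the isopropyl member and -0.33 e on C6 at the transition state of the propyl member.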